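In `C/[CH:4]=[N+:2]1\CCC(=O)[N-:9]1.[CH2:5]=[O:8]>>C[C@H:4]1[N:2]2CCC(=O)[N:9]2[CH2:5][O:8]1`, C4 carries a methyl group and one hydrogen and stands double-bonded to the ring nitrogen N2, which bears the formal plus charge, while N9, with the formal minus charge, sits next to a carbonyl carbon. On the other side, C5 bears two hydrogens and is double-bonded to O8. The left-hand molecule contains a five-membered ring. Partner A is `C/[CH:4]=[N+:2]1\CCC(=O)[N-:9]1`, which bears N2, C4 and N9, and partner B is `[CH2:5]=[O:8]`, which bears C5 and O8. As drawn, from left to right, this step is a 1,3-dipolar cycloaddition of an azomethine imine to a carbonyl group. Two bonds form, C4-O8 and N9-C5, and C4-N2 and O8-C5 each drop to a single bond. N2 stays bonded to N9, so the new ring runs through C4, N2, N9, C5 and O8. How far have the two new bonds come at the saddle point, and does one partner hand electrons to the other? What does it cost to bend each partner into shape?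

The saddle point has a single imaginary frequency of 385i cm-1, and its new bonds measure 2.04 Å for C4-O8 and 1.90 Å for N9-C5 at the transition state. The same two bonds reach a C4-O8 distance of 1.43 Å at the product end of the path and an N9-C5 distance of 1.46 Å. By bond order is meant the Wiberg bond order in the IAO basis, by charge the IAO charge, at B3LYP-D3(BJ)/def2-SVP. The bond order of N9-C5 at the transition state, 0.50, is larger than that of C4-O8, 0.30. The two drawn double bonds show a bond order of 1.44 for C4-N2 at the transition state and a bond order of 1.44 for O8-C5. C4-O8 has made 30% of its change in bond order, and N9-C5 has made 47% of its change in bond order. On average the two forming bonds stand at 39% of their change in bond order, and the saddle point is early. Along the path the bonds change in one stage.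

Which partner gives electrons on the way to this point? Partner A has given up 0.22 e of charge at the transition state, and partner B has taken up 0.22 e of charge at the transition state. O8 starts with a charge of -0.42 e on O8 at the reactant end of the path and comes to a charge of -0.51 e on O8 at the transition state. N9 starts with a charge of -0.36 e on N9 at the reactant end of the path and comes to a charge of -0.27 e on N9 at the transition state. Among the frontier orbitals, the gap from the HOMO of partner A to the LUMO of partner B at B3LYP-D3(BJ)/def2-SVP, 4.6 eV, is smaller than the gap from the HOMO of partner B to the LUMO of partner A at B3LYP-D3(BJ)/def2-SVP, 5.9 eV.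

The energies come next. Unless something else is named, an energy here is an electronic energy at ωB97M-V/def2-TZVP on geometries from B3LYP-D3(BJ)/def2-SVP in the gas phase and a barrier is counted from the separated molecules. For the bending of the two partners, the electronic distortion energy of partner B at B3LYP-D3(BJ)/def2-SVP in the gas phase, 10.9 kcal/mol, is smaller than that of partner A, 13.6 kcal/mol. Against this cost stands an electronic interaction energy of -28.3 kcal/mol between the two distorted partners at the transition state at B3LYP-D3(BJ)/def2-SVP in the gas phase. How high is the step, then? The calculation gives a barrier that comes to -2.8 kcal/mol in electronic energy above the separated molecules at ωB97M-V/def2-TZVP//B3LYP-D3(BJ)/def2-SVP in the gas phase, and a barrier that comes to 6.7 kcal/mol in electronic energy above the complex of the two partners at ωB97M-V/def2-TZVP//B3LYP-D3(BJ)/def2-SVP in the gas phase. The minus sign means that the saddle point lies below the separated molecules, which first bind to a complex 9.5 kcal/mol below them. At the end of the step stands a reaction energy of -34.6 kcal/mol in electronic energy between the separate, relaxed molecules of the two sides at ωB97M-V/def2-TZVP//B3LYP-D3(BJ)/def2-SVP in the gas phase.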